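The bonds that have to be made and broken are named by the atom labels of the reaction as drawn: `CC(=O)[N-:5]/[N+:7](C)=[N:2]/C.C/[CH:3]=[CH:1]/OC(F)(F)F>>CC(=O)[N:5]1[N:7](C)[N:2](C)[C@@H:1](OC(F)(F)F)[C@@H:3]1C`. The step drawn here, read from left to right, is a 1,3-dipolar cycloaddition of an azimine to an alkene. Two bonds form, N2-C1 and N5-C3. None breaks: N2-N7 drops to a single bond, and C1-C3 drops to a single bond. The azimine is an open chain of three nitrogen atoms, N5, N7 and N2. N5 carries the acetyl group and the formal negative charge. N7, the middle atom, carries a methyl group and the formal positive charge, and a double bond joins it to N2. N2 carries the second methyl group. The alkene has a double bond between C1 and C3, with one hydrogen on each carbon. C1 carries the oxygen of the trifluoromethoxy group and C3 carries a methyl group; as drawn, these two substituents stand trans across the double bond. The new bonds pair the ends of the nitrogen chain with the alkene carbons: N2, with its methyl group, goes to C1, the carbon with the oxygen, and N5, with its acetyl group, goes to C3, the carbon with the methyl group. The transition state of this step has the endo shape. Endo and exo go by the alkene's methyl group here, and not by its ether group. New in the product is a neutral ring of five atoms, closed by N2-C1 and N5-C3; the formal charges are gone, and C1 and C3 are now stereocentres. Electronic energies in the gas phase, barriers from the separated molecules; both levels on geometries from B3LYP-D3(BJ)/def2-SVP. At M06-2X/def2-TZVP this step's barrier is 17.7 kcal/mol, at ωB97M-V/def2-TZVP 16.9 kcal/mol: a move by -0.8 kcal/mol. Its class, 162 steps computed alike, has a median of -0.6 kcal/mol for that change, with eight of ten from -1.4 kcal/mol to +0.2 kcal/mol: this step lies inside that span. What to allow for on a next step of this class computed alike: 0.8 kcal/mol around the barrier at M06-2X/def2-TZVP with the class's median added, as in eight of ten or more of these steps. This step's own sum, 17.1 kcal/mol, misses its barrier at ωB97M-V/def2-TZVP by 0.2 kcal/mol: within the allowance; with nothing added the two barriers lie 0.8 kcal/mol apart; this step is itself among the 162 steps counted.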